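`C[S@:2](=[O:6])[CH2:3][CH2:8]c1ccc(Br)cc1`

The bonds to make and break, H8-O6 on the one side and H8-C8 and C3-S2 on the other, belong to this reaction: `C[S@:2](=[O:6])[CH2:3][CH2:8]c1ccc(Br)cc1>>C[S:2][OH:6].Brc1ccc([CH:8]=[CH2:3])cc1`. The step drawn here, read from left to right, is a sulfoxide syn elimination.

What is the reactant? It is a molecule with one sulfoxide group in an open chain. The sulfur atom S2 is bonded to a methyl group, to the oxygen atom O6 and to the methylene carbon C3, and it is drawn with a defined configuration.

What stands on the chain beyond S2? C3 bears two hydrogens and is joined to C8. C8 bears H8, one further hydrogen and a six-membered benzene ring, and that ring carries a bromine atom para to C8. The chain has no other substituent.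

Where do the reacting atoms begin? O6 is bonded to S2 and H8 to C8. The hydrogen and the oxygen therefore start on opposite ends of the linked atoms S2, C3 and C8, with C3 between the two ends.

Which bonds change? H8-C8 breaks and H8-O6 forms, so H8 passes from carbon to oxygen. C3-S2 breaks, and with it the sulfur is detached from the carbon chain. One bond forms and two break, all in the same step.

What comes out? One molecule becomes two. C8-C3 rises to a double bond, which gives an alkene with a terminal methylene carbon attached to the ring through C8, and S2-O6 drops to a single bond. In the small sulfur product, S2 bears the methyl group and O6, and O6 bears the former H8. The benzene ring and its bromine atom stay as drawn.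

The geometries come from B3LYP-D3(BJ)/def2-SVP; the barriers, electronic energies in the gas phase, count from the reactant at its lowest located minimum. This step's barrier is 22.7 kcal/mol at B3LYP/def2-SVP and 23.6 kcal/mol at B3LYP-D3(BJ)/def2-SVP: it moves by +0.9 kcal/mol. Among the 35 steps of its class computed alike the median move is +0.7 kcal/mol; between -0.3 kcal/mol and +1.2 kcal/mol lie eight of ten: this step lies inside that span. Add the class's median to a barrier at B3LYP/def2-SVP: in eight of ten or more of these steps the sum lay within 1.0 kcal/mol of the barrier at B3LYP-D3(BJ)/def2-SVP; on a next step of the class allow for as much. For this step too the sum came within the allowance: 23.4 kcal/mol, 0.2 kcal/mol from its barrier at B3LYP-D3(BJ)/def2-SVP; with nothing added the two barriers lie 0.9 kcal/mol apart; this step is itself among the 35 steps counted. With the geometries unchanged, a better level, ωB97M-V/def2-TZVP, gives this step a barrier of 34.5 kcal/mol.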